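The forecaster's first thought, as I retell it: a chain with two double bonds would have to close into two fused three-membered rings. I start from `C/[C:2](N)=[N:6]\[C:9](N)=[CH:4]\C` and I want `C[C:2]1(N)[N:6]2[C:9]1(N)[CH:4]2C`. Let me read the drawing. C2 is doubly bonded to N6. N6 is singly bonded to C9. C9 is doubly bonded to C4. C2 carries a methyl group and an amino group. C9 carries an amino group. C4 carries a methyl group and a hydrogen. In the product C9-C2 is a new bond and C4-N6 is a new bond. Two bonds form, none breaks. The link between N6 and C9 ends up shared by both small rings.

Now the forecast, step by step. The forecaster reasoned that such a closure could not run smoothly, since two pi bonds would have to be given up for two sigma bonds in small rings. It reasoned that the product should lie high above the reactant. The forecaster thought the amino and methyl groups would ease the cost somewhat, but it thought they could not remove it. From this it guessed a barrier of the kind it associated with closures of a diene to a bicyclic cage, taken down slightly for the donors. The forecaster concluded that the transition state should look like the product, since the product was expected to lie so high. On the two new bonds the forecaster argued that the termini differ. It pictured C4 as a nucleophilic carbon attacking the ring nitrogen, so the carbon-nitrogen contact was expected to be the shorter one at the saddle point. The carbon-carbon contact between the two amino-bearing carbons was expected to be the longer one.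

Now I turn to the calculation. Geometry comes ahead of energy. I ask how long the carbon-carbon contact is. The optimised saddle point has C9-C2 measuring 1.60 Å at the transition state, and the forecast of 2.32 Å for C9-C2 came out 0.72 Å too long. For reference, the closed cage shows C9-C2 measuring 1.47 Å at the product end of the path. Next question: the carbon-nitrogen contact. At the saddle point I find C4-N6 measuring 2.23 Å at the transition state. The forecast of 2.02 Å for C4-N6 came out 0.21 Å too short. The cage itself has C4-N6 measuring 1.49 Å at the product end of the path.

Is this a true saddle point? It carries a single imaginary frequency of 346i cm-1. What moves in that mode? C9-C2 makes up 56% of the stretching of the two forming bonds in the imaginary mode.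

Now how far the bonds have come. A convention is needed here: by bond order is meant the Wiberg bond order in the IAO basis, by charge the IAO charge, at B3LYP-D3(BJ)/def2-SVP. With that fixed, C9-C2 stands at 75% of its change in bond order at the transition state, and C4-N6 stands at 42% of its change in bond order. The old bonds are also worth a look. The calculation shows C9-C4 with a bond order of 1.33, C9-N6 with a bond order of 0.75 and C2-N6 with a bond order of 1.18. I check the charge on C4 as well: there is a charge of -0.28 e on C4 at the reactant end of the path and then a charge of 0.00 e on C4 at the transition state. For the pair of new bonds as a whole, the two forming bonds have made 58% of their change in bond order on average. As to where the saddle point sits along the path, the blind forecast that the transition state would be late does not hold: the transition state is central.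

Energy is what remains. The convention once: what follows is electronic energy at ωB97M-V/def2-TZVP on geometries from B3LYP-D3(BJ)/def2-SVP in the gas phase wherever nothing else is named, with each barrier counted from the minimum at the reactant end of the path. What separates the two ends? I get a reaction energy in electronic energy between the minima at the two ends of the path at ωB97M-V/def2-TZVP//B3LYP-D3(BJ)/def2-SVP in the gas phase that comes to 36.4 kcal/mol. How high is the climb? A second functional yields a 76.7 kcal/mol barrier in electronic energy above the minimum at the reactant end of the path at M06-2X/def2-TZVP//B3LYP-D3(BJ)/def2-SVP in the gas phase. The reference value is a 76.1 kcal/mol barrier in electronic energy above the minimum at the reactant end of the path at ωB97M-V/def2-TZVP//B3LYP-D3(BJ)/def2-SVP in the gas phase. On that height, the blind forecast of 64.0 kcal/mol for the barrier in electronic energy above the minimum at the reactant end of the path at ωB97M-V/def2-TZVP//B3LYP-D3(BJ)/def2-SVP in the gas phase came out 12.1 kcal/mol too low.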